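`CC[CH:6]=[N+:8]=[N-:2].c1cc(C[C:3]#[CH:5])co1>>CC[C@@H:6]1[N:8]=[N:2][CH:5]=[C:3]1Cc1ccoc1`

`[CH2:6]=[N+:8]=[N-:2].c1cc(C[C:3]#[CH:5])co1>>c1cc(C[C:3]2=[CH:5][N:2]=[N:8][CH2:6]2)co1`

Read from left to right, both reactions drawn here are of one class: each is a 1,3-dipolar cycloaddition of a diazo compound to an alkyne.

Single change between the two structures: the ethyl member has an ethyl group on C6, the hydrogen member a hydrogen atom in that spot. C6 is the diazo carbon, bonded to N8, and N8 is bonded in turn to the terminal nitrogen N2. C6 gains a bond in both reactions: the varied group sits directly on a reacting atom. The other reactant is identical in both members: a terminal alkyne, C3 triple-bonded to C5, with C5 carrying its hydrogen and C3 carrying a methylene linker to the three-position of a furan ring. Two bonds form, the same two in each member: C6-C3 and N2-C5. No bond breaks outright in the drawing. C6-N8 drops to a single bond, and C3-C5 drops from a triple to a double bond. Each product is a five-membered ring running C6, N8, N2, C5, C3, with a double bond between the two nitrogens and another between C3 and C5. C3 keeps the methylene linker to the furan. In the ethyl member's product, C6 is a stereocentre bearing the ethyl group and a hydrogen; in the hydrogen member's product, C6 is a ring methylene.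

All barriers here are electronic energies from one level, B3LYP-D3(BJ)/def2-SVP; no structure is optimised anew in the solvent model: the geometries are the gas-phase ones; the two barriers have the same kind of zero: the separated molecules; at 1.0 kcal/mol or less a gap counts as too close to call.

In the gas phase, the ethyl member has a barrier of 9.2 kcal/mol and the hydrogen member one of 12.9 kcal/mol, a gap of 3.7 kcal/mol with the ethyl member as the lower.

The ethyl member's barrier stands at 11.2 kcal/mol and the hydrogen member's at 14.9 kcal/mol in a conductor-like polarizable continuum model of acetonitrile; between the two lies a gap of 3.7 kcal/mol, the ethyl member being the lower.

The change from the gas phase to the conductor-like model of acetonitrile moves the ethyl member's barrier by +2.0 kcal/mol and the hydrogen member's by +2.0 kcal/mol; the gap, the hydrogen member's barrier less the ethyl member's, stays at +3.7 kcal/mol: unchanged to the tenth.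

Among 326 counted pairs that 312 reactions of the class form, barriers move by 1.5 kcal/mol in the median, gaps by 0.6 kcal/mol, each taken without its sign; in eight of ten pairs the gap moves by 1.4 kcal/mol at most; 225 of the pairs have a gap that is called in the gas phase: in the conductor-like model of acetonitrile the order is kept in 203 of these, turned round in 1 and too close to call in 21; the count takes in this pair too.

Turning to a further pair of the class, carry the gap over from the gas phase to the conductor-like model of acetonitrile unchanged and allow 1.4 kcal/mol, which covers eight cases of ten; a barrier by itself moves by 1.5 kcal/mol in the median, at least twice as far as a gap (0.6 kcal/mol); these numbers are on the change of medium alone, not on how true the continuum model is.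

Worked on this pair: a move of 0.0 kcal/mol, within the allowance of 1.4 kcal/mol; the ethyl member has the lower barrier in the gas phase and in the conductor-like model of acetonitrile alike: the order holds.

How often such an estimate holds was counted on some computed cases of the class; for further cases it may hold less often.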